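`C/[N+:6]([CH2-:3])=[CH:5]\C.CC(=O)OC[C:8]#[C:7]C`

You have two bonds to make here, C5-C8 and C3-C7, in the reaction `C/[N+:6]([CH2-:3])=[CH:5]\C.CC(=O)OC[C:8]#[C:7]C>>CC(=O)OC[C:8]1=[C:7](C)[CH2:3][N:6](C)[C@@H:5]1C`. You break none of the drawn links outright, yet C5-N6 drops to a single bond, and C8-C7, triple on the left of the arrow, stands as a double bond on the right. As drawn, from left to right, this step is a 1,3-dipolar cycloaddition of an azomethine ylide to an alkyne.

Read the partners atom by atom with me. In the ylide, N6 carries the positive charge and a methyl group, C3 is a methylene end with the negative charge, and C5 carries one hydrogen and a methyl group. In the alkyne, C7 bears a methyl group, and C8 bears a methylene linked through oxygen to the ester group. Now follow the labels across the arrow. C3 ends up on C7 and C5 on C8, so a ring closes through N6, and C8-C7 is part of that ring. C5 is a stereocentre in the product as drawn. Every atom of the ring has its neighbours from the drawing: C3 stands between N6 and C7, C5 between N6 and C8.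

Let us walk along the path, and you need two conventions for it. Note that energies are given in electronic energy at B3LYP-D3(BJ)/def2-SVP in the gas phase and a barrier is counted from the complex of the two partners, unless something else is named. For the bonds, bond orders are Wiberg bond orders in the IAO basis and charges are IAO charges.

Look at the pairs C5 with C8 and C3 with C7: 25% of the way along the stretch of the path in which the bonds change, the electronic energy at B3LYP-D3(BJ)/def2-SVP in the gas phase lies 3.8 kcal/mol above the complex of the two partners; C5-C8 measures 2.66 Å (bond order 0.14), C3-C7 measures 2.56 Å (0.16). Where does the transition state lie? The transition state lies at 28% of the stretch of the path in which the bonds change. How high is the barrier? The calculation gives a barrier of 3.8 kcal/mol in electronic energy above the complex of the two partners at B3LYP-D3(BJ)/def2-SVP in the gas phase. Next to it stands a barrier of 4.4 kcal/mol in electronic energy above the complex of the two partners at ωB97M-V/def2-TZVP//B3LYP-D3(BJ)/def2-SVP in the gas phase. How far have the forming bonds come at that point? The two forming bonds have made 17% of their change in bond order at the transition state, on average: by that measure (under 40% early, over 60% late) it is early; where it lies on the way, in per cent of the stretch, is another measure. Along the path the bonds change in one stage.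

Now take the same atoms again, C5 with C8 and C3 with C7: 75% of the way along the stretch of the path in which the bonds change, the electronic energy at B3LYP-D3(BJ)/def2-SVP in the gas phase lies 26.3 kcal/mol below the complex of the two partners; C5-C8 measures 2.05 Å (bond order 0.70), C3-C7 measures 1.81 Å (0.81). At 75% of that stretch the path is not yet at its end: the energy there lies 48.4 kcal/mol above the minimum at the product end of the path. The calculation gives a reaction energy that comes to -74.7 kcal/mol in electronic energy between the minima at the two ends of the path at B3LYP-D3(BJ)/def2-SVP in the gas phase.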